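Can you take me through this step atom by atom, starting from the structures: `C[Si:5](C)(C)[N:4](c1ccc(Br)cc1)[CH:1]=[O:9]>>C[Si:5](C)(C)[O:9]/[CH:1]=[N:4]/c1ccc(Br)cc1`?

Gladly, and we begin with what sits around the reacting atoms. On the left, N4 carries three groups: a trimethylsilyl group through Si5, a para-bromophenyl ring, and a formyl group through C1. C1 bears one hydrogen and a double bond to O9, and Si5 bears three methyl groups besides its bond to N4. The reactant is therefore a formamide whose nitrogen holds both a silyl group and an aryl ring.

As drawn, from left to right, this step is a 1,3-shift of a silyl group from nitrogen to oxygen.

Now read the two sides against each other. The new bond on the product side is Si5-O9, and the bond gone from it is Si5-N4. Si5 passes from N4 to O9, taking its three methyl groups along. N4-C1 rises to a double bond, and C1-O9 drops to a single bond. The product is a silyl formimidate: O9 links the trimethylsilyl group to C1, which bears one hydrogen, and N4 has the para-bromophenyl ring as its other neighbour. Its carbon-nitrogen double bond is drawn as the E form, with O9 and the ring on opposite sides.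

The energies are electronic, in the gas phase; by reaction energy is meant the difference between the reactant and the product, each at its lowest located minimum; the geometries come from B3LYP-D3(BJ)/def2-SVP and stay the same at both levels. From M06-2X/def2-TZVP to ωB97M-V/def2-TZVP this step's reaction energy goes from -0.9 kcal/mol to 0.3 kcal/mol; that is a shift of +1.2 kcal/mol; so the reaction energy changes sign with the level. Among the 198 steps counted for this class, the shift has a median of +0.9 kcal/mol, eight of ten from +0.5 kcal/mol to +1.4 kcal/mol; this step, one of those counted, lies inside that span. Given a further step of the class, the estimate of the reaction energy at ωB97M-V/def2-TZVP is the value at M06-2X/def2-TZVP plus 0.9 kcal/mol, with a margin of 0.5 kcal/mol (how far that span reaches from its median); what the margin covers is the shift's spread among the counted steps, not the error of either level. For this step the rule yields -0.9 kcal/mol plus 0.9 kcal/mol, that is 0.0 kcal/mol, against 0.3 kcal/mol at ωB97M-V/def2-TZVP; the two values lie 0.3 kcal/mol apart, inside the margin.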